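The reactant `CC(=O)N(C)[C:7]#[C:1][CH2:3][O:9][CH:5]=[CH2:4]` carries two functional ends joined through one oxygen. On one side stands a triple bond between C7 and C1; C7 bears the nitrogen of an amide with a methyl and an acetyl group on it, and C1 is bonded to the methylene carbon C3. On the other side O9 links C3 to a vinyl group, with C5 on the oxygen and C4 as the terminal methylene end. In the product `CC(=O)N(C)[C:7]([CH2:4][CH:5]=[O:9])=[C:1]=[CH2:3]` the same atoms are connected differently. C4-C7 forms, and O9-C3 breaks. C5-O9 rises to a double bond, giving an aldehyde, and C3-C1 rises to a double bond. C4-C5 drops to a single bond, and the triple bond C1-C7 is drawn as a double bond in the product, so C7, C1 and C3 make up an allene. The reacting atoms form a ring of six atoms at the transition state.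

What would one expect from these structures alone? The forecaster reasoned that the lone pair of the amide nitrogen conjugates into the triple bond, pushing electron density toward C1, so that C7 should be left electron-poor. The forecaster thought that C4 of the vinyl ether should be electron-rich. To the forecaster this pairing should make the rearrangement easier than it would be in the absence of the nitrogen. The acetyl group was expected to temper the donation, and the barrier was expected to lie below the usual range for rearrangements of this type. The forecaster argued that attack of C4 on C7 should drive the step, so C4-C7 was expected to change before O9-C3. The forecaster pictured a single transition state with no intermediate, so the path should run in one stage. The forecaster judged that the overall change should release a moderate amount of energy with both bond changes partly developed at the top, so it expected a central transition state.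

Two conventions are needed for following the path: energies are given in electronic energy at B3LYP-D3(BJ)/def2-SVP in the gas phase, unless something else is named, and a barrier is counted from the minimum at the reactant end of the path, and the bond orders are of Wiberg's kind, in the IAO basis. The place to look at the reactant end is the gap between the two carbon termini and the ether bond opposite it: at 1% of the stretch of the path in which the bonds change the electronic energy at B3LYP-D3(BJ)/def2-SVP in the gas phase is 12.3 kcal/mol above the minimum at the reactant end of the path, with C4-C7 at 2.62 Å (bond order 0.04), O9-C3 at 1.47 Å (0.88). The next question is how high the top of the path lies. The calculation gives a barrier in electronic energy above the minimum at the reactant end of the path at B3LYP-D3(BJ)/def2-SVP in the gas phase that comes to 25.1 kcal/mol. Single-point refinement on the same geometry yields a barrier in electronic energy above the minimum at the reactant end of the path at ωB97M-V/def2-TZVP//B3LYP-D3(BJ)/def2-SVP in the gas phase that comes to 29.8 kcal/mol. On the height, the blind forecast of 25.0 kcal/mol for the barrier in electronic energy above the minimum at the reactant end of the path at B3LYP-D3(BJ)/def2-SVP in the gas phase came out 0.1 kcal/mol too low, which counts as a hit. As to where that top lies, the transition state comes at 39% of the stretch of the path in which the bonds change. The blind forecast that the transition state would be central holds: judged by how far the bond changes have come, the transition state is central. Beyond the top the same two contacts are inspected again, now on the product side: at 73% of the stretch of the path in which the bonds change the electronic energy at B3LYP-D3(BJ)/def2-SVP in the gas phase is 10.2 kcal/mol above the minimum at the reactant end of the path, with C4-C7 at 1.82 Å (bond order 0.75), O9-C3 at 2.18 Å (0.12). Regarding the profile as a whole, the blind forecast that the path would run in one stage holds: the path has a single stage. Concerning the sequence of the two bonds, the forecast that C4-C7 would change before O9-C3 along the path has the numbers leaning against it: the bond orders beyond the top put O9-C3 ahead, though the lead is not large enough on every measure for a firm call.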